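Which groups sit on the reacting atoms and next to them in `C[C:9]1=[CH:1][CH:6]=[C:8](c2cccnc2)[CH2:4][S:7](=O)(=O)[CH2:5]1`? S7 carries two oxygens, each doubly bonded, and its two carbon neighbours, C4 and C5, are methylene carbons. Next to C4 stands C8, which bears a pyridine ring joined through the ring carbon meta to the nitrogen. Next to C5 stands C9, which bears a methyl group. Between C9 and C8 lie C1 and C6, each with one hydrogen.

What does the step make of this molecule? The reaction as drawn is `C[C:9]1=[CH:1][CH:6]=[C:8](c2cccnc2)[CH2:4][S:7](=O)(=O)[CH2:5]1>>C[C:9](/[CH:1]=[CH:6]\[C:8](c1cccnc1)=[CH2:4])=[CH2:5].O=[S:7]=O`.

As drawn, from left to right, this step is a cheletropic loss of sulfur dioxide from a 2,7-dihydrothiepine 1,1-dioxide to a hexa-1,3,5-triene whose middle double bond is cis along the chain.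

What is each molecule? The left side holds one molecule, a seven-membered ring of six carbons and one sulfur. The right side holds two: the open chain `[CH2:5]=[C:9](C)/[CH:1]=[CH:6]\[C:8](=[CH2:4])c1cccnc1`, whose six chain carbons run C5, C9, C1, C6, C8, C4, and `O=[S:7]=O`, which is sulfur dioxide, made of S7 and its two oxygens.

Which bonds are gone? C4-S7 breaks and C5-S7 breaks. These are the two bonds that held S7 in the ring, and C4 and C5 are now the two methylene ends of the chain.

What becomes of the carbon-carbon bonds between those ends? C4-C8 rises to a double bond, C6-C1 rises to a double bond, and C9-C5 rises to a double bond. C8-C6 drops to a single bond, and C1-C9 drops to a single bond.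

The comparison is of electronic energies in the gas phase; the geometries come from B3LYP-D3(BJ)/def2-SVP and stay the same at both levels; each reaction energy is taken between the separate, relaxed molecules of the two sides.

From B3LYP/def2-SVP to B3LYP-D3(BJ)/def2-SVP this step's reaction energy goes from 15.0 kcal/mol to 22.8 kcal/mol; the shift is +7.8 kcal/mol.

For this class (137 counted steps), shifts run from +8.4 kcal/mol to +9.9 kcal/mol in eight cases of ten, with a median of +8.9 kcal/mol; this step is among those counted and lies under that span.

For a further step in this class, the estimate of the reaction energy at B3LYP-D3(BJ)/def2-SVP is the value at B3LYP/def2-SVP plus 8.9 kcal/mol, usually to within 1.0 kcal/mol (how far the span above reaches from its median); what the margin covers is the shift's spread among the counted steps, not the error of either level.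

Applied to this step, the rule turns 15.0 kcal/mol into 23.9 kcal/mol (plus 8.9 kcal/mol); the value computed at B3LYP-D3(BJ)/def2-SVP is 22.8 kcal/mol; 1.1 kcal/mol apart, outside the margin.

How often such an estimate holds was counted on some computed cases of the class; for further cases it may hold less often.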